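Student: The chlorodiene and the maleimide can meet in an endo or an exo way; how do the two approaches differ at the saddle point, and how high is each barrier?

Tutor: Let us begin with what the two paths share, and that is nearly everything that can be read off the drawings. The diene is `Cl[C:6]([CH:4]=[CH2:8])=[CH2:5]`, a chain of four carbons with chlorine on C6. Its ends are the two methylene carbons C8 and C5. The partner is `CN1C(=O)[CH:2]=[CH:1]C1=O`, a ring of five atoms whose double bond C2-C1 lies between two carbonyl groups, with a methyl group on nitrogen. In both paths the same two bonds form: C8-C2 forms, and C5-C1 forms. Within the diene, C8-C4 drops to a single bond, C6-C5 drops to a single bond, and C4-C6 rises to a double bond. In the imide, C2-C1 drops to a single bond. The result is a cyclohexene fused to the imide ring, with the chlorine on the new double bond. At the transition state the reacting atoms form a ring of six atoms in both cases.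

The fork, then, lies in the approach, endo or exo. The exo path gives `CN1C(=O)[C@H]2CC(Cl)=CC[C@H]2C1=O`; the endo path gives `CN1C(=O)[C@H]2CC=C(Cl)C[C@H]2C1=O`. These are mirror images, and the hand drawn is arbitrary, since each path gives both. Three questions are open. How long are the two new bonds at each saddle point? How far along the way does each saddle point lie? How high is each barrier from the common zero?

Take the exo path to begin with. Chlorine sits on C6, next to C5, and the other end, C8, is next to the unsubstituted C4, so the two ends of the diene are unlike. In the optimised structure, C5-C1 at the exo transition state, 2.25 Å, is shorter than C8-C2, 2.33 Å.

Now the endo path, with the same question about its two forming bonds. Here C8-C2 at the endo transition state, 2.29 Å, and C5-C1, 2.26 Å, are about the same. To speak of progress a convention is needed: bond orders are Wiberg bond orders in the IAO basis, at B3LYP-D3(BJ)/def2-SVP. By that measure, at the endo transition state, C5-C1 and C8-C2 are about equally far along.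

Where do the saddle points lie between the two sides? According to the calculation, the transition state is early in both paths. Setting the two structures side by side, the two paths are about the same in the C5-C1 distance, the share of its change in bond order that C8-C2 has made and the share of its change in bond order that C5-C1 has made, all at the transition state. What is left is the bond at the end away from chlorine: C8-C2 at the endo transition state, 2.29 Å, is shorter than that bond at the exo transition state, 2.33 Å.

Before any energies, their convention: the level is ωB97M-V/def2-TZVP//B3LYP-D3(BJ)/def2-SVP in the gas phase and the energies are given in electronic energy, unless something else is named; a barrier is counted from the separated molecules. Both paths start from the same two molecules, so their barriers share one zero. For the products, the reaction energy in electronic energy between the separate, relaxed molecules of the two sides at ωB97M-V/def2-TZVP//B3LYP-D3(BJ)/def2-SVP in the gas phase on the exo path, -49.6 kcal/mol, is higher than that on the endo path, -51.5 kcal/mol. Since enantiomers have the same energy, this gap can only come from the conformers computed.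

Now your last question, the barriers. The computed result is that going from the endo path to the exo path raises the barrier in electronic energy above the separated molecules at ωB97M-V/def2-TZVP//B3LYP-D3(BJ)/def2-SVP in the gas phase by 3.0 kcal/mol, from 12.1 kcal/mol to 15.1 kcal/mol. Does the geometry's own level order them the same way? There, the barrier in electronic energy above the separated molecules at B3LYP-D3(BJ)/def2-SVP in the gas phase on the endo path, 4.7 kcal/mol, is lower than that on the exo path, 8.8 kcal/mol. As for the verdict, the endo path is favoured over the exo path, of the paths computed.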